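Which bonds have to be made and broken in `CC(=O)[N-:4][N+:1](C)=[CH2:7].N#C[CH:2]=[CH2:3]>>CC(=O)[N:4]1[N:1](C)[CH2:7][CH2:3][C@H:2]1C#N`, and what does the step come to between its two sides?

Two bonds have to be made, C7-C3 and N4-C2, and no atom leaves either molecule. As drawn, from left to right, this step is a 1,3-dipolar cycloaddition of an azomethine imine to an alkene. The left side holds two molecules. The azomethine imine `[CH2:7]=[N+:1](C)[N-:4]C(C)=O` has its reacting atoms in the chain N4, N1, C7: N4 carries the negative charge and an acetyl group, N1 carries the positive charge and a methyl group, and C7 is a methylene end joined to N1 by a double bond. The alkene `[CH2:3]=[CH:2]C#N` has a cyano group on C2 and a methylene end at C3. The right side holds one molecule, `CC(=O)[N:4]1[C@H:2](C#N)[CH2:3][CH2:7][N:1]1C`. C7-C3 forms between the two methylene ends, and N4-C2 forms between the nitrogen with the acetyl group and the carbon with the cyano group. Nothing breaks outright: C7-N1 drops to a single bond, and C3-C2 drops to a single bond. The formal charges on N4 and N1 are gone on the product side. The new ring has five atoms, with its two nitrogens adjacent. C2 is the stereocentre of the product, drawn as a single configuration.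

The class is one in which two molecules become one; everything here is at B3LYP-D3(BJ)/def2-SVP in the gas phase, the geometries and harmonic frequencies too; for both reaction energies the reactant side's energy is taken off the product side's: a difference between the separate, relaxed molecules of the two sides; each species counts as an ideal gas at 1 atm, 298.15 K. For this step the calculation gives a reaction energy of -42.1 kcal/mol in electronic energy and of -23.9 kcal/mol in free energy: its correction is +18.2 kcal/mol. +14.8 kcal/mol is the entropy term by itself: two freely moving molecules have become one, which trades translation and rotation for vibration; zero-point energy and thermal enthalpy make up the other +3.4 kcal/mol of the correction. Class aside, over 22,021 computed steps in which two molecules become one, none larger than 28 non-hydrogen atoms, the median of the corrections is +18.1 kcal/mol and four in five fall between +16.1 kcal/mol and +19.7 kcal/mol; a step of an unknown class can go by this: add 18.1 kcal/mol to its electronic reaction energy, give or take 2.0 kcal/mol. That count is mostly of cycloadditions, though, and a whole class of any kind can lie outside its margin, often at about 15 kcal/mol. For the 238 steps counted in this class alone the correction has a median of +18.7 kcal/mol and spans +17.7 kcal/mol to +19.7 kcal/mol in four cases of five; the step told here stands inside that range. On a further step of the class the estimate of the reaction energy in free energy is its electronic reaction energy plus 18.7 kcal/mol, give or take 1.0 kcal/mol (how far that range reaches from its median); neither margin says how accurate a reaction energy is at this level: each measures the spread of the correction. On this step the coarser rule gives -24.0 kcal/mol against -23.9 kcal/mol computed: 0.1 kcal/mol apart, inside the coarser rule's margin of 2.0 kcal/mol. By the class's median, -42.1 kcal/mol plus 18.7 kcal/mol, the estimate for this step is -23.4 kcal/mol: a gap of 0.5 kcal/mol to the computed -23.9 kcal/mol, inside the class's margin of 1.0 kcal/mol; on this step the rule by the count of molecules is the closer of the two.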